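`FC(F)(F)[C:5]1=[C:3](Cc2ccccc2)[C:6](=[O:7])[C:8](=[O:10])[O:9]1`

Which groups sit on the reacting atoms? C5 carries a trifluoromethyl group and is bonded to the ring oxygen O9. Its neighbour C3 carries a benzyl group. C6 bears the carbonyl oxygen O7, and C8 bears the carbonyl oxygen O10 and closes the ring through O9.

What does the drawing ask of these atoms? The reaction as drawn is `FC(F)(F)[C:5]1=[C:3](Cc2ccccc2)[C:6](=[O:7])[C:8](=[O:10])[O:9]1>>[O+:10]#[C-:8].FC(F)(F)[C:5](=[O:9])[C:3](Cc1ccccc1)=[C:6]=[O:7]`.

What kind of ring is this? In `[O:10]=[C:8]1[O:9][C:5](C(F)(F)F)=[C:3](Cc2ccccc2)[C:6]1=[O:7]` the five ring members are C5, C3, C6, C8 and O9, with a double bond between C3 and C5 and two carbonyl groups on adjacent carbons, C6 and C8. C8 is bonded to O9 and O10, so it is the carbon of a cyclic ester, and C6 is a ketone carbon.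

Which bonds are lost? Two, both at C8: O9-C8 breaks and C8-C6 breaks. That frees C8 with O10 as carbon monoxide, `[C-]#[O+]`, and the ring opens. No other bond breaks, and none forms between atoms that were apart.

What becomes of the remaining atoms? O9 stays on C5, and O9-C5 rises to a double bond, so C5 becomes a ketone carbon that still carries the trifluoromethyl group. C3-C5 drops to a single bond. C6-C3 rises to a double bond, and C6 then holds C3 and O7 by two double bonds: this is the open-chain ketene `[O:7]=[C:6]=[C:3](Cc1ccccc1)[C:5](=[O:9])C(F)(F)F`, with the benzyl group still on C3. In the carbon monoxide, C8-O10 rises to a triple bond.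

How high is the barrier to this loss of carbon monoxide?

Energies are electronic, at B3LYP-D3(BJ)/def2-SVP; the barrier is counted from the minimum at the reactant end of the path; each number in a solvent rests on single points at the gas-phase geometries and is set against the gas phase; 0.5 kcal/mol or less counts as about the same. The calculation finds a barrier of 30.0 kcal/mol in the gas phase for this ring opening.

For acetonitrile, the conductor-like model raises the barrier by 1.3 kcal/mol; SMD raises it by 2.7 kcal/mol. For toluene, the conductor-like model raises the barrier by 0.7 kcal/mol; SMD raises it by 1.9 kcal/mol. Acetonitrile leaves the barrier 0.6 kcal/mol above where toluene leaves it, both in the conductor-like model.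

The charges are IAO charges. As drawn, the labelled atoms are the ring atoms C3, C5, C6, C8 and O9 and the carbonyl oxygens O7 and O10, and the bonds that change at them are O9-C8 and C8-C6, which break, and O9-C5, C8-O10, C6-C3 and C3-C5, whose orders change; C6-O7 stays a double bond. Signs aside, the labelled atoms bear about as much charge at the transition state as at the reactant end of the path. Of every 100 steps computed alike whose labelled atoms bear about as much charge, signs aside, at the transition state, acetonitrile in the conductor-like model lowers the barrier in 46, leaves it about the same in 36 and raises it in 18: this step is one of the 18 with the higher barrier; in SMD acetonitrile raises this step's barrier.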